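Question: which bonds change in this step, and what barrier does it carry?

In `FC(F)(F)C[C@:3]1([F:4])[N:6]=[N:5]1>>FC(F)(F)C[C:3][F:4].[N:6]#[N:5]`, C3 carries F4 and a methylene group, and that methylene group carries a trifluoromethyl group. The step drawn here, read from left to right, is a loss of dinitrogen from a diazirine to a carbene. The reactant `FC(F)(F)C[C:3]1([F:4])[N:6]=[N:5]1` is a three-membered ring of C3, N5 and N6, with a double bond between the two nitrogens. C3 holds no hydrogen. Two bonds break, C3-N6 and C3-N5, and no bond forms between new partners. N6-N5 rises to a triple bond in the free molecule `N#N`. The other product, `[F:4][C:3]CC(F)(F)F`, has C3 with two neighbours, F4 and the methylene carbon.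

No structure was relaxed in a solvent model: each such model acts on the gas-phase geometries as they are; a barrier is counted from the reactant at its lowest located minimum; one level serves throughout, B3LYP-D3(BJ)/def2-SVP, and the energies are electronic. This step's barrier stands at 38.1 kcal/mol in a conductor-like polarizable continuum model of acetonitrile and at 38.9 kcal/mol in the SMD (solvation model based on density) continuum model of acetonitrile; the shift with the change of model is +0.8 kcal/mol. Taking the 105 counted steps of the class together, this change of model moves the barrier by +0.6 kcal/mol in the median; +0.1 kcal/mol to +1.0 kcal/mol covers eight of ten steps; this step, itself counted, lies within that span. Should a further step of the class come up, to get the barrier in the SMD model of acetonitrile, add 0.6 kcal/mol to the one in the conductor-like model of acetonitrile; the margin on that is 0.5 kcal/mol, the farthest that the span runs from its median; the margin tells how well the one model's barrier can stand in for the other's, nothing on either model's accuracy; with 0.5 kcal/mol of margin on 0.6 kcal/mol, eight cases of ten share the sign of the shift, while its size runs from +0.1 kcal/mol to +1.0 kcal/mol. For the step at hand, 38.1 kcal/mol plus 0.6 kcal/mol gives 38.7 kcal/mol, and the calculation in the SMD model of acetonitrile has 38.9 kcal/mol, a distance of 0.2 kcal/mol, inside the margin; had nothing been added, 0.8 kcal/mol would lie between the two.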